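I start with the drawing: `C[CH2:5][OH:8].C1CC([N:7]=[CH2:6])C1>>C[CH:5]=[O:8].C1CC([NH:7][CH3:6])C1`. C5 carries a methyl group, O8 and H5, and O8 carries H8. C6 is a methylene end, double-bonded to N7. N7 carries a cyclobutyl group, a ring of four carbons. I read the changes straight off. H5-C5 breaks and H5-C6 forms. O8-H8 breaks and H8-N7 forms. C5-O8 rises to a double bond, and C6-N7 drops to a single bond.

As drawn, from left to right, this step is an uncatalysed transfer of two hydrogens from an alcohol to an imine.

Now the forecast from the structures alone. The forecaster reasoned that the neutral molecules would have to carry both transfers alone, with no catalyst, metal or acid. The forecaster thought the H5-C5 bond strong and expected it to be largely broken before the new carbonyl at O8 gave much back. The forecaster judged C6 a weak acceptor, an unactivated methylene end. It expected only mild help from the methyl group on C5 and the cyclobutyl group on N7. The forecaster concluded that the step would be costly. On the balance of the reaction, the forecaster reasoned that taking two hydrogens from the alcohol would cost energy. It expected their addition across the terminal carbon-nitrogen double bond to release more than that. The forecaster concluded that the products should lie below the reactants.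

I need an energy now. Here the level is ωB97M-V/def2-TZVP//B3LYP-D3(BJ)/def2-SVP in the gas phase, energies are told in electronic energy and a barrier is measured from the separated molecules, save where something else is named. The calculation gives a 28.7 kcal/mol barrier at ωB97M-V/def2-TZVP//B3LYP-D3(BJ)/def2-SVP in the gas phase, in electronic energy, above the separated molecules. The blind forecast of 36.0 kcal/mol for the barrier in electronic energy above the separated molecules at ωB97M-V/def2-TZVP//B3LYP-D3(BJ)/def2-SVP in the gas phase was 7.3 kcal/mol too high.

From where do I count? The two partners can start apart, or joined in a complex. The second choice gives a 37.3 kcal/mol barrier at ωB97M-V/def2-TZVP//B3LYP-D3(BJ)/def2-SVP in the gas phase, in electronic energy, above the complex of the two partners. I check the gap between the two zeros at the level of the geometry. Counted from the complex of the two partners the barrier in electronic energy at B3LYP-D3(BJ)/def2-SVP in the gas phase is 13.0 kcal/mol higher than counted from the separated molecules. The depth of the complex is no sharp number here: in a double-zeta basis close partners borrow each other's basis functions, and that lowers both the complex and the transition state by a few kcal/mol against the separated molecules.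

Next I keep the geometries and change the method. I commit to reading each level in turn. On the geometries optimised at B3LYP-D3(BJ)/def2-SVP, the saddle point's and those of the minima on both sides, the barrier in electronic energy above the separated molecules in the gas phase comes to 17.1 kcal/mol at B3LYP-D3(BJ)/def2-SVP, 19.3 kcal/mol at B3LYP-D3(BJ)/6-31G(d), 28.8 kcal/mol at M06-2X/def2-TZVP, 15.5 kcal/mol at PBE0-D3(BJ)/def2-SVP and 28.7 kcal/mol at ωB97M-V/def2-TZVP. I take the shifts one at a time. To begin, with B3LYP-D3(BJ)/def2-SVP as the reference, B3LYP-D3(BJ)/6-31G(d)//B3LYP-D3(BJ)/def2-SVP gives a barrier, counted from the separated molecules, that is 2.2 kcal/mol higher, in electronic energy in the gas phase. Next, with B3LYP-D3(BJ)/def2-SVP as the reference, M06-2X/def2-TZVP//B3LYP-D3(BJ)/def2-SVP gives a barrier, counted from the separated molecules, that is 11.7 kcal/mol higher, in electronic energy in the gas phase. And finally, with B3LYP-D3(BJ)/def2-SVP as the reference, PBE0-D3(BJ)/def2-SVP//B3LYP-D3(BJ)/def2-SVP gives a barrier, counted from the separated molecules, that is 1.6 kcal/mol lower, in electronic energy in the gas phase.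

That leaves where the step leads. I get a -3.9 kcal/mol reaction energy at ωB97M-V/def2-TZVP//B3LYP-D3(BJ)/def2-SVP in the gas phase, in electronic energy, between the minima at the two ends of the path. I note a -3.2 kcal/mol reaction energy at B3LYP-D3(BJ)/def2-SVP in the gas phase, in electronic energy, between the minima at the two ends of the path. The step has a -8.7 kcal/mol reaction energy at ωB97M-V/def2-TZVP//B3LYP-D3(BJ)/def2-SVP in the gas phase, in electronic energy, between the separate, relaxed molecules of the two sides. The blind forecast of -7.0 kcal/mol for the reaction energy in electronic energy between the separate, relaxed molecules of the two sides at ωB97M-V/def2-TZVP//B3LYP-D3(BJ)/def2-SVP in the gas phase was 1.7 kcal/mol too high, which counts as a hit.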